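How much does the barrier for this loss of nitrogen depend on the level of theory?

Let us take it patiently, beginning with the drawing: `FC(F)[C:6]1=[CH:4][C@@H:1](c2ccccc2)[N:2]=[N:5][CH2:3]1>>FC(F)[C:6](/[CH:4]=[CH:1]/c1ccccc1)=[CH2:3].[N:2]#[N:5]`. On the left stands a six-membered ring of C1, N2, N5, C3, C6 and C4. A phenyl group and a hydrogen sit on C1, which is bonded to N2. C3 is a methylene group between N5 and C6. The difluoromethyl group sits on C6, which is doubly bonded to C4, and C4 carries one hydrogen and links C6 to C1. N2 and N5 are joined by a double bond.

The step drawn here, read from left to right, is a retro-Diels-Alder loss of dinitrogen from a 3,6-dihydropyridazine to a diene. Read the bonds from the two sides of the drawing. C1-N2 breaks and C3-N5 breaks. C1-C4 rises to a double bond, and so does C6-C3, while C4-C6 drops to a single bond. N2 and N5 leave as `N#N`. The phenyl group stays on C1 and the difluoromethyl group stays on C6.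

The saddle point and the minima on both sides were optimised at B3LYP-D3(BJ)/def2-SVP, the geometry's own level, and every other level is a single point on those geometries. That leaves three questions. What does each other level do to the barrier? How high is the barrier at each level? And what reaction energy belongs to each?

One convention comes ahead of the numbers: energies are given in electronic energy at B3LYP-D3(BJ)/def2-SVP in the gas phase, unless something else is named, and a barrier is counted from the reactant at its lowest located minimum.

Start with the level that differs from the geometry's own in its basis set alone. The calculation finds that in electronic energy in the gas phase, the change from B3LYP-D3(BJ)/def2-SVP to B3LYP-D3(BJ)/6-31G(d)//B3LYP-D3(BJ)/def2-SVP moves the barrier, counted from the reactant at its lowest located minimum, by 0.8 kcal/mol, which counts as about the same. Then come two levels that differ in functional and in basis set both. On the same structures, in electronic energy in the gas phase, the change from B3LYP-D3(BJ)/def2-SVP to M06-2X/def2-TZVP//B3LYP-D3(BJ)/def2-SVP raises the barrier, counted from the reactant at its lowest located minimum, by 2.9 kcal/mol. For the remaining level, computed on those structures once again, in electronic energy in the gas phase, the change from B3LYP-D3(BJ)/def2-SVP to ωB97M-V/def2-TZVP//B3LYP-D3(BJ)/def2-SVP raises the barrier, counted from the reactant at its lowest located minimum, by 4.4 kcal/mol.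

Now, how high is the barrier itself? In the calculation, the barrier in electronic energy above the reactant at its lowest located minimum in the gas phase, always with the saddle point and the minima on both sides as optimised at B3LYP-D3(BJ)/def2-SVP, comes to 6.1 kcal/mol at B3LYP-D3(BJ)/def2-SVP, 5.3 kcal/mol at B3LYP-D3(BJ)/6-31G(d), 9.0 kcal/mol at M06-2X/def2-TZVP and 10.5 kcal/mol at ωB97M-V/def2-TZVP.

Now the reaction energies, in the same order of levels, with the ring on one side and the two separate product molecules on the other. The geometry's own level gives a reaction energy in electronic energy between the separate, relaxed molecules of the two sides at B3LYP-D3(BJ)/def2-SVP in the gas phase that comes to -35.8 kcal/mol. The level with the other basis set gives a reaction energy in electronic energy between the separate, relaxed molecules of the two sides at B3LYP-D3(BJ)/6-31G(d)//B3LYP-D3(BJ)/def2-SVP in the gas phase that comes to -34.9 kcal/mol. Next stands a reaction energy in electronic energy between the separate, relaxed molecules of the two sides at M06-2X/def2-TZVP//B3LYP-D3(BJ)/def2-SVP in the gas phase that comes to -40.4 kcal/mol. The remaining level gives a reaction energy in electronic energy between the separate, relaxed molecules of the two sides at ωB97M-V/def2-TZVP//B3LYP-D3(BJ)/def2-SVP in the gas phase that comes to -38.2 kcal/mol.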